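`CC(C)C[C@@:9]1(C)[CH:3]=[CH:4][O:7]1`

The bonds to settle are O7-C9, O7-C4, C4-C3 and C3-C9, all four of them in `CC(C)C[C@@:9]1(C)[CH:3]=[CH:4][O:7]1>>CC(C)C/[C:9](C)=[CH:3]/[CH:4]=[O:7]`.

The step drawn here, read from left to right, is a four-electron ring opening of a 2H-oxete.

What is the reactant? It is a ring of four atoms: C9, C3, C4 and O7, in that order, closed by the bond from O7 back to C9. C3 and C4 share the one double bond of the ring, and each of them bears one hydrogen. O7 bears nothing beyond its two ring bonds, one to C4 and one to C9.

What sits on C9? This ring carbon has no hydrogen. Besides O7 and C3 it bears a methyl group and an isobutyl group, whose methylene end is the point of attachment. With four different groups on it, C9 is a stereocentre, and the reactant is drawn as one defined configuration. Both alkyl groups stay on C9 on the two sides of the arrow.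

Which bond is lost, and which bonds change their order? O7-C9 breaks, and the ring opens there. O7-C4 rises to a double bond. C4-C3 drops to a single bond. C3-C9 rises to a double bond. No pair of atoms that was apart in the reactant becomes bonded.

What is new in the product? It has no ring: it is an open-chain unsaturated aldehyde, with C4 as the aldehyde carbon. C9 is now an alkene carbon and no stereocentre, and the new alkene is drawn with the isobutyl group trans to C4.

Geometries from B3LYP-D3(BJ)/def2-SVP; on them electronic energies in the gas phase, barriers from the reactant at its lowest located minimum.

22.9 kcal/mol at B3LYP/def2-SVP, 22.2 kcal/mol at B3LYP-D3(BJ)/def2-SVP: this step's barrier moves by -0.7 kcal/mol between the two.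

For that change the class's median is -0.5 kcal/mol over 206 steps computed alike; eight of ten lie between -0.9 kcal/mol and 0.0 kcal/mol; this step lies inside that span.

The class's median move, -0.5 kcal/mol, is small: what counts on a next step of this class computed alike is the allowance: the barrier at B3LYP/def2-SVP with the median added came within 0.5 kcal/mol of the barrier at B3LYP-D3(BJ)/def2-SVP in eight of ten or more of these steps.

Held against this step: the sum, 22.4 kcal/mol, lies 0.2 kcal/mol from the barrier at B3LYP-D3(BJ)/def2-SVP, 22.2 kcal/mol: inside the allowance.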